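`CC/[CH:7]=[CH:1]/[CH:4]=[CH2:5].N#C[C:9]#[CH:6]>>CC[C@H:7]1[CH:1]=[CH:4][CH2:5][C:9](C#N)=[CH:6]1`

`CC(C)(C)/[CH:7]=[CH:1]/[CH:4]=[CH2:5].N#C[C:9]#[CH:6]>>CC(C)(C)[C@@H:7]1[CH:1]=[CH:4][CH2:5][C:9](C#N)=[CH:6]1`

As drawn, from left to right, either reaction is a Diels-Alder reaction with an alkyne as the dienophile.

The ethyl member and the tert-butyl member share their dienophile, an alkyne with a cyano group on C9 and a hydrogen on C6. They also share the diene chain C5, C4, C1, C7, which ends in a methylene group at C5. In both reactions two bonds form, C5-C9 and C7-C6, and these close a six-membered ring of C7, C1, C4, C5, C9 and C6. No bond breaks as drawn. C4-C1 rises to a double bond, C5-C4 drops to a single bond and C1-C7 drops to a single bond; the triple bond C9-C6 becomes a double bond.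

The one group that is changed stands on C7, an atom that gains a bond as the ring closes: in the ethyl member C7 carries an ethyl group, in the tert-butyl member a tert-butyl group. Each product is a cyclohexadiene whose two ring double bonds are separated by C5 and C7. The cyano group stands on C9, and C7, bonded to C1 and C6, carries the changed group and one hydrogen, as a stereocentre in the drawn product.

All barriers here come from one level, B3LYP-D3(BJ)/def2-SVP, in the gas phase; a barrier means, for both members, the height above the separated molecules; no lower barrier is named where the two lie within 1.0 kcal/mol; both kinds of energy are computed on one set of geometries, optimised at B3LYP-D3(BJ)/def2-SVP, with the harmonic frequencies from there; to get the zero-point-corrected energy, the harmonic vibrations' zero-point energy is added to the electronic energy.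

For the ethyl member the barrier in electronic energy is 13.4 kcal/mol, for the tert-butyl member it is 14.5 kcal/mol, a gap of 1.1 kcal/mol with the ethyl member as the lower.

The barriers in the zero-point-corrected energy are 14.5 kcal/mol for the ethyl member and 15.5 kcal/mol for the tert-butyl member; the gap, 1.0 kcal/mol, is too close to call.

Between electronic energy and the zero-point-corrected energy the two barriers move by +1.1 kcal/mol (the ethyl member) and +1.0 kcal/mol (the tert-butyl member): the gap (the tert-butyl member's barrier less the ethyl member's) goes from +1.1 kcal/mol to +1.0 kcal/mol and so moves by 0.1 kcal/mol.

Taking the counted pairs of the class together, 215 pairs of 239 reactions, the same change of the kind of energy moves a barrier by 1.1 kcal/mol in the median and a pair's gap by 0.1 kcal/mol, sizes without sign; eight of ten gaps move by 0.2 kcal/mol or less; the order that is called in electronic energy, in 138 pairs, stands in the zero-point-corrected energy in 134, is turned round in none and is too close to call in 4; this pair is one of those counted.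

As for a further pair of this class, take the gap in electronic energy as the estimate of the gap in the zero-point-corrected energy, usually to within 0.2 kcal/mol; a barrier by itself moves by 1.1 kcal/mol in the median, at least twice as far as a gap (0.1 kcal/mol); none of these numbers says how accurate the harmonic treatment is.

With 0.1 kcal/mol, the move of this pair's gap lies within the allowance of 0.2 kcal/mol; the order of the two is called in electronic energy and too close to call in the zero-point-corrected energy.

How often such an estimate holds was counted on some computed cases of the class; for further cases it may hold less often.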